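`[H]/N=C(\C)[C:6](O)([OH:7])[CH:4]=[CH2:3]`

Read outward from the reacting atoms, the drawing puts two hydroxyl groups on C6, one of them O7, with an imine carbon on one side of C6 and a vinyl group, C4 and C3, on the other. The step as drawn is `[H]/N=C(\C)[C:6](O)([OH:7])[CH:4]=[CH2:3]>>[H]/N=C(C)/[C:6](O)=[CH:4]\[CH2:3][OH:7]`. The bonds that change in this step: a carbon-oxygen bond forms, a carbon-oxygen bond breaks, a carbon-carbon single bond becomes a double bond and a carbon-carbon double bond becomes a single bond; the members of its class, steps that start from one molecule, drawn from two public data sets and recomputed here, share this pattern. Of a structure only the changing bonds, and which of them have an atom in common, decide on membership; 10 non-hydrogen atoms is the largest member's size.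

The reactant is one open-chain molecule, a geminal diol. C6 bears no hydrogen: its four neighbours are the two oxygens, C4 and the imine carbon. That imine carbon carries a methyl group and a double bond to a nitrogen with one hydrogen on it. C4 bears one hydrogen, and C3 is the methylene end of the vinyl group. The oxygen O7, with its hydrogen, is the group that changes place: C6-O7 breaks and C3-O7 forms, on two carbons that are not bonded to each other, with C4 between them. C3-C4 drops to a single bond and C6-C4 rises to a double bond. At the saddle point the reacting atoms C3, C4, C6 and O7 form a ring of four atoms. The product is an enol and a primary alcohol in one molecule: the new double bond joins C6, which now bears a single hydroxyl group, to C4, and C3 is a methylene carbon bearing the hydroxyl group O7.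

In this class one molecule passes through the saddle point; its barriers here are measured from the minimum at the reactant end of the path, at B3LYP-D3(BJ)/def2-SVP, on that level's own geometries and harmonic frequencies, the gas ideal at 1 atm, 298.15 K. A free energy of activation holds more than the electronic barrier: the changes in zero-point energy and thermal enthalpy, and the entropy change times minus the temperature. This step's barrier: 63.0 kcal/mol in electronic energy, 61.7 kcal/mol in free energy; the correction is -1.3 kcal/mol. Among 284 steps of this class the correction runs from -3.3 kcal/mol to -0.7 kcal/mol in four cases of five, with -2.2 kcal/mol as its median; the step told here lies inside that range. With 2.2 kcal/mol taken off, the electronic barrier met the barrier in free energy within 1.5 kcal/mol in at least four of five counted steps; the same serves for a further step of the class. Tried on this step: 63.0 kcal/mol with 2.2 kcal/mol taken off comes to 60.8 kcal/mol; the calculation gives 61.7 kcal/mol: 0.9 kcal/mol off, inside the margin.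

How often such an estimate holds was counted on some computed cases of the class; for further cases it may hold less often.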